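A: Here is the step as drawn: `C[N+:7]([CH-:3][C:6](C(F)(F)F)=[CH2:9])=[CH2:2]>>C[N:7]1[CH:3]=[C:6](C(F)(F)F)[CH2:9][CH2:2]1`. Start with the groups. N7 carries a methyl group and a positive formal charge, and it is double-bonded to C2, a methylene end. N7 is also bonded to C3, which bears one hydrogen and the negative formal charge.

B: And beyond C3?

A: C3 is joined to C6, which bears the trifluoromethyl group and is double-bonded to C9, the second methylene end. So the chain runs C2, N7, C3, C6, C9, with a methylene end at each terminus.

B: What has to change to reach the product?

A: C2-C9 forms as the one new bond. N7-C2 drops to a single bond, C6-C9 drops to a single bond, and C3-C6 rises to a double bond. The product carries no formal charges and is a five-membered ring with one nitrogen.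

A: As drawn, from left to right, this step is a 1,5-electrocyclisation of a C-vinyl azomethine ylide.

B: Then the open questions. How high is the saddle point on the way there? When someone quotes "the barrier", which number is meant? What becomes of that number when the same geometries go to other levels? And where does the step lead in energy?

A: Take the convention for the energies first: unless something else is named, an energy here is an electronic energy at ωB97M-V/def2-TZVP on geometries from B3LYP-D3(BJ)/def2-SVP in the gas phase, and a barrier is counted from the reactant at its lowest located minimum. The calculation finds a 9.2 kcal/mol barrier in electronic energy above the reactant at its lowest located minimum at ωB97M-V/def2-TZVP//B3LYP-D3(BJ)/def2-SVP in the gas phase.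

B: That is one number for one saddle point. Keep the geometries and change the level of the energy alone: what comes out?

A: With the saddle point and the minima on both sides kept as optimised at B3LYP-D3(BJ)/def2-SVP, the barrier in electronic energy above the reactant at its lowest located minimum in the gas phase comes to 9.8 kcal/mol at B3LYP-D3(BJ)/def2-SVP, 9.9 kcal/mol at M06-2X/6-311+G(d,p), 9.0 kcal/mol at M06-2X/6-31G(d), 10.7 kcal/mol at M06-2X/def2-TZVP and 9.2 kcal/mol at ωB97M-V/def2-TZVP.

B: Now each shift, one at a time, measured from the level that made the geometries.

A: Start here: going from B3LYP-D3(BJ)/def2-SVP to M06-2X/6-311+G(d,p)//B3LYP-D3(BJ)/def2-SVP, in electronic energy in the gas phase, moves the barrier, counted from the reactant at its lowest located minimum, by 0.1 kcal/mol, which counts as about the same. Next, going from B3LYP-D3(BJ)/def2-SVP to M06-2X/6-31G(d)//B3LYP-D3(BJ)/def2-SVP, in electronic energy in the gas phase, moves the barrier, counted from the reactant at its lowest located minimum, by 0.8 kcal/mol, which counts as about the same. Then, going from B3LYP-D3(BJ)/def2-SVP to M06-2X/def2-TZVP//B3LYP-D3(BJ)/def2-SVP, in electronic energy in the gas phase, moves the barrier, counted from the reactant at its lowest located minimum, by 0.9 kcal/mol, which counts as about the same.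

B: That leaves the other end of the path. Where does the step lead?

A: The step has a reaction energy in electronic energy between the minima at the two ends of the path at B3LYP-D3(BJ)/def2-SVP in the gas phase that comes to -41.1 kcal/mol. It also has a reaction energy in electronic energy between the minima at the two ends of the path at ωB97M-V/def2-TZVP//B3LYP-D3(BJ)/def2-SVP in the gas phase that comes to -46.9 kcal/mol.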